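Start with the drawing, `[H]/N=[CH:5]/[CH:1]=C.C=[CH:6][NH:8]C>>[H]/N=[CH:5]/[NH:8]C.C=[CH:1][CH:6]=C`, and read off which groups sit where. On the left, C5 carries the imine nitrogen and is joined to C1, and C1 carries a methylene end through its double bond. In the second molecule, N8 carries a methyl group and a hydrogen and is joined to C6, and C6 carries a methylene end of its own. What has to happen? C6-C1 forms and N8-C5 forms, while C5-C1 breaks and N8-C6 breaks. On the right, C5 keeps its imine nitrogen and now holds N8, and C1 and C6 are joined with a methylene end on each. The reacting atoms C5, C1, C6 and N8 make up a ring of four atoms at the transition state.

What would you expect from such a square? The forecaster reasoned that two single bonds exchanging across it would have no allowed cyclic electron flow to ease them. The forecaster concluded that the barrier should lie above anything a concerted pericyclic step would show. The forecaster expected the lone pair on N8 to seek the electron-poor carbon C5, so that N8-C5 should develop first. Then C5-C1 should loosen. The forecaster mistakenly expected the departing C1 to spread its negative character over an adjacent vinyl group: C1 is itself a vinyl carbon, and its developing lone pair would be orthogonal to the π bond. C6 should keep its bond to N8 until forced, and C6-C1 should be a contact between two carbons without natural attraction. The forecaster concluded that C5-C1 should break noticeably before C6-C1 forms. The forecaster expected bonds to form and break to comparable extents at the saddle, and it judged the transition state to be central. The forecaster inferred that this uneven sequence would run in two stages through a single transition state.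

Now you follow the path. The level is B3LYP-D3(BJ)/def2-SVP in the gas phase and the energies are given in electronic energy, unless something else is named; a barrier is counted from the complex of the two partners. By bond order is meant the Wiberg bond order in the IAO basis, by charge the IAO charge. Keep your eye on N8-C5 and on C6-C1. 25% into the stretch of the path in which the bonds change, the electronic energy at B3LYP-D3(BJ)/def2-SVP in the gas phase stands at 59.2 kcal/mol above the complex of the two partners; C6-C1 is 2.53 Å long (bond order 0.03), N8-C5 is 1.67 Å long (0.63), C5-C1 is 1.58 Å long (0.92), N8-C6 is 1.44 Å long (0.99).

Where does the transition state lie? The transition state comes at 54% of the stretch of the path in which the bonds change. The blind forecast that the transition state would be central holds: the four forming and breaking bonds have made 52% of their change in bond order at the transition state, on average: by that measure (under 40% early, over 60% late) it is central; where it lies on the way, in per cent of the stretch, is another measure.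

How high is that saddle point? The calculation reaches a barrier in electronic energy above the complex of the two partners at ωB97M-V/def2-TZVP//B3LYP-D3(BJ)/def2-SVP in the gas phase that comes to 89.3 kcal/mol. Beside it stands a barrier in electronic energy above the complex of the two partners at B3LYP-D3(BJ)/def2-SVP in the gas phase that comes to 86.8 kcal/mol. The blind forecast of 65.0 kcal/mol for the barrier in electronic energy above the complex of the two partners at B3LYP-D3(BJ)/def2-SVP in the gas phase lies 21.8 kcal/mol under the calculated value.

Do the bonds change together or one after the other? Along the path C5-C1 lags behind N8-C5, and along the path N8-C6 lags behind C5-C1. Take the pair C5-C1 and C6-C1 next. The blind forecast that C5-C1 would change before C6-C1 along the path stays open: the calculation does not settle it. And what of the shape of the whole path? The forecast that the path would run in two stages does not hold: the path runs in one stage.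

Now look at N8-C6 and C5-C1 once more. 100% into the stretch of the path in which the bonds change, the electronic energy at B3LYP-D3(BJ)/def2-SVP in the gas phase stands at 22.4 kcal/mol above the complex of the two partners; C6-C1 is 1.47 Å long (bond order 1.07), N8-C5 is 1.37 Å long (1.14), C5-C1 is 2.76 Å long (0.01), N8-C6 is 2.13 Å long (0.12). The point at 100% of that stretch is not the path's end: its energy stands 31.0 kcal/mol above the minimum at the product end of the path. The whole step has a -8.6 kcal/mol reaction energy in electronic energy between the minima at the two ends of the path at B3LYP-D3(BJ)/def2-SVP in the gas phase.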